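`O=[C:7]1[CH2:9]/[C:6](=C\c2ccncc2)[O:1]1`

Look first at what sits on the ring atoms. The molecule has a four-membered ring. C7 bears the carbonyl oxygen and is bonded to O1 and to the methylene carbon C9. C6 is bonded to C9 and O1, and its double bond runs out of the ring to a carbon that bears a pyridine ring. Here is the step as drawn: `O=[C:7]1[CH2:9]/[C:6](=C\c2ccncc2)[O:1]1>>O=[C:7]=[O:1].C(c1ccncc1)=[C:6]=[CH2:9]`. As drawn, from left to right, this step is a loss of carbon dioxide from a 4-alkylidene beta-lactone to an allene.

Which bonds change? C9-C7 and O1-C6 break. C9-C6 rises to a double bond, and C7-O1 rises to a double bond.

What barrier should you expect from the drawing alone? The forecaster reasoned that opening the four-membered ring would pull the barrier down. It reasoned that the pyridine ring could accept some charge as the carbon-oxygen bond stretched. It thought the allene geometry would already be partly prepared at C6. It judged that the constraints on this four-centre change would still keep the step from running at room temperature.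

And the energy of the whole step? The forecaster reasoned that two weak ring bonds would be traded for a very strong carbon-oxygen double bond and an allene double bond. It expected the cost of the allene to trim that gain, and it expected a clear release of energy overall.

Now to the calculation. For everything that comes next, energies are given in electronic energy at ωB97M-V/def2-TZVP//B3LYP-D3(BJ)/def2-SVP in the gas phase, unless something else is named, and a barrier is counted from the reactant at its lowest located minimum. How high is the saddle point? The calculation arrives at a barrier of 52.9 kcal/mol in electronic energy above the reactant at its lowest located minimum at ωB97M-V/def2-TZVP//B3LYP-D3(BJ)/def2-SVP in the gas phase. The blind forecast of 34.0 kcal/mol for the barrier in electronic energy above the reactant at its lowest located minimum at ωB97M-V/def2-TZVP//B3LYP-D3(BJ)/def2-SVP in the gas phase was 18.9 kcal/mol too low.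

Now walk through the kinds of energy. Take in the zero-point energy and you have a barrier of 49.6 kcal/mol in electronic energy with zero-point energy above the reactant at its lowest located minimum at ωB97M-V/def2-TZVP//B3LYP-D3(BJ)/def2-SVP in the gas phase. Enthalpy is the next stop, with a barrier of 50.2 kcal/mol in enthalpy above the reactant at its lowest located minimum at ωB97M-V/def2-TZVP//B3LYP-D3(BJ)/def2-SVP in the gas phase. For free energy you get a barrier of 48.7 kcal/mol in free energy (harmonic, 1 atm) above the reactant at its lowest located minimum at ωB97M-V/def2-TZVP//B3LYP-D3(BJ)/def2-SVP in the gas phase. And the soft vibrations? Their treatment gives a barrier of 49.1 kcal/mol in free energy (low modes after Grimme, 1 atm) above the reactant at its lowest located minimum at ωB97M-V/def2-TZVP//B3LYP-D3(BJ)/def2-SVP in the gas phase.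

The standard state is the reference to which a free energy refers, a fixed pressure of gas or a fixed concentration of dissolved species. Move to the molar reference and you read a barrier of 48.7 kcal/mol in free energy (harmonic, 1 M) above the reactant at its lowest located minimum at ωB97M-V/def2-TZVP//B3LYP-D3(BJ)/def2-SVP in the gas phase. With the soft vibrations treated as before, you read a barrier of 49.1 kcal/mol in free energy (low modes after Grimme, 1 M) above the reactant at its lowest located minimum at ωB97M-V/def2-TZVP//B3LYP-D3(BJ)/def2-SVP in the gas phase.

Where does the step lead? The path shows a reaction energy in electronic energy between the minima at the two ends of the path at ωB97M-V/def2-TZVP//B3LYP-D3(BJ)/def2-SVP in the gas phase that comes to -2.2 kcal/mol. The geometry level gives a reaction energy in electronic energy between the minima at the two ends of the path at B3LYP-D3(BJ)/def2-SVP in the gas phase that comes to -3.5 kcal/mol. You also get a reaction energy in electronic energy between the separate, relaxed molecules of the two sides at ωB97M-V/def2-TZVP//B3LYP-D3(BJ)/def2-SVP in the gas phase that comes to 0.2 kcal/mol. The blind forecast of -22.0 kcal/mol for the reaction energy in electronic energy between the separate, relaxed molecules of the two sides at ωB97M-V/def2-TZVP//B3LYP-D3(BJ)/def2-SVP in the gas phase was 22.2 kcal/mol too low.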